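Two new bonds have to be made in the reaction as drawn, `C/[N:8]=[N+:7](\C)[N-:6]C(=O)C(F)(F)F.C[C:4]#[C:9]C>>C[N:8]1[N:7](C)[N:6](C(=O)C(F)(F)F)[C:9](C)=[C:4]1C`: N8-C4 and N6-C9. No bond is marked as broken: every pair of atoms joined in the reactants remains joined in the ring. The bonds that stay are drawn differently, though. N8-N7 drops to a single bond. C4-C9 is a triple bond on the left and a double bond on the right. N7-N6 is drawn as a single bond on both sides.

The step drawn here, read from left to right, is a 1,3-dipolar cycloaddition of an azimine to an alkyne.

N8, N7 and N6 form a chain in that order. N7 carries the formal positive charge and a methyl group, N6 carries the formal negative charge and the trifluoroacetyl group, and N8 carries a methyl group of its own. Each of the alkyne carbons, C4 and C9, bears one methyl group. The two ends of the nitrogen chain are the atoms that take up the alkyne carbons: N8 is joined to C4 and N6 to C9. The ring drawn on the right has five atoms, N8, N7, N6, C9 and C4. The trifluoroacetyl group and the methyl groups stand outside that ring as substituents.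

In what comes, the level is B3LYP-D3(BJ)/def2-SVP in the gas phase and the energies are given in electronic energy, unless something else is named; a barrier is counted from the complex of the two partners. Bond orders are Wiberg bond orders in the IAO basis.

The atoms to watch on the climb are N8 and C4, and N6 and C9. At 27% of the stretch of the path in which the bonds change the electronic energy at B3LYP-D3(BJ)/def2-SVP in the gas phase is 13.5 kcal/mol above the complex of the two partners, with N8-C4 at 2.30 Å (bond order 0.20), N6-C9 at 2.35 Å (0.16).

Where does the transition state lie? The transition state lies at 40% of the stretch of the path in which the bonds change. How high is the climb to it? The calculation gives a barrier of 15.2 kcal/mol in electronic energy above the complex of the two partners at B3LYP-D3(BJ)/def2-SVP in the gas phase. Beside it stands a barrier of 19.3 kcal/mol in electronic energy above the complex of the two partners at ωB97M-V/def2-TZVP//B3LYP-D3(BJ)/def2-SVP in the gas phase. How far have the bond changes come there? Judged by how far the bond changes have come, the transition state is early. Do N8-C4 and N6-C9 change together or one after the other? At the transition state, N8-C4 and N6-C9 are about equally far along. N8-C4 is half changed at 54% of the stretch of the path in which the bonds change, and N6-C9 is half changed at 57% of that stretch. In how many stages does the path run? The path runs in one stage.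

Beyond the transition state, the atoms to read are again N8 and C4, and N6 and C9. At 99% of the stretch of the path in which the bonds change the electronic energy at B3LYP-D3(BJ)/def2-SVP in the gas phase is 32.8 kcal/mol below the complex of the two partners, with N8-C4 at 1.46 Å (bond order 1.05), N6-C9 at 1.53 Å (0.91). At 99% of that stretch the path is not yet at its end: the energy there lies 17.3 kcal/mol above the minimum at the product end of the path. The calculation finds a -50.1 kcal/mol reaction energy in electronic energy between the minima at the two ends of the path at B3LYP-D3(BJ)/def2-SVP in the gas phase.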